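Let us start with what the forecaster could see, and what not. It could see the reactant `[H]/[O+]=[CH:3]/[C-:1]=[NH+:9]\[CH-:6]C`, the product `C[CH2:6][NH:9][C:1]#[C:3]O` and the list of bonds that change. It could see no energy, no length and no bond order from the calculation. What do the drawings alone tell you? H3 sits on C3 in the reactant and on C6 in the product. C3-H3 breaks and C6-H3 forms. Between the two carbons lie C1 and N9, so the reacting atoms form a ring of five atoms at the transition state. The reactant is drawn with formal plus charges on oxygen and on N9 and formal minus charges on C1 and C6, while the product is drawn without any formal charge.

How did the forecaster argue from there? The forecaster reasoned that H3 would be acidic next to the positively charged oxygen. It reasoned that C6 would take the hydrogen up essentially as a proton. The forecaster judged that the uncharged product should lie well below the charge-separated reactant. From that driving force it expected a low barrier and an early transition state. The forecaster thought that the five-membered arrangement would keep the barrier from vanishing altogether. The hydrogen was expected to be still closer to C3 than to C6, with the breaking bond stretched only a little.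

Now to the calculation, and geometry comes before energy. Where does the hydrogen start? The optimised reactant has a C3-H3 distance of 1.11 Å at the reactant end of the path. At the saddle point you find a C3-H3 distance of 1.40 Å at the transition state. The forecast of 1.32 Å for C3-H3 is 0.08 Å shorter than the calculated value and counts as a hit. And the other side of the hydrogen? There the saddle point has a C6-H3 distance of 1.50 Å, on the way to a C6-H3 distance of 1.10 Å at the product end of the path. On this length, the blind forecast of 1.42 Å for C6-H3 at the transition state is 0.08 Å shorter than the calculated value and counts as a hit.

How does the hydrogen move at the top? The saddle point carries a single imaginary frequency of 1406i cm-1, and C6-H3 makes up 51% of the stretching of the two forming and breaking bonds in the imaginary mode.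

How far have the two bonds come? A word on definitions is needed here: charges are IAO charges and bond orders are Wiberg bond orders in the IAO basis, at B3LYP-D3(BJ)/def2-SVP. With that settled, the computed structure shows a bond order of 0.48 for C3-H3 at the transition state and a bond order of 0.45 for C6-H3. In terms of progress, on average the two forming and breaking bonds stand at 47% of their change in bond order. That brings you to the position of the saddle point along the path: the blind forecast that the transition state would be early does not hold: the transition state is central.

What remains is the height of the climb. The convention for the energies: what follows is electronic energy at M06-2X/def2-TZVP on geometries from B3LYP-D3(BJ)/def2-SVP in the gas phase wherever nothing else is named, with each barrier counted from the minimum at the reactant end of the path. The two ends of the path are separated by a reaction energy of -21.4 kcal/mol in electronic energy between the minima at the two ends of the path at M06-2X/def2-TZVP//B3LYP-D3(BJ)/def2-SVP in the gas phase. How high is the top at the different levels? You can set three of them side by side: the barrier in electronic energy above the minimum at the reactant end of the path in the gas phase, always with the saddle point and the minima on both sides as optimised at B3LYP-D3(BJ)/def2-SVP, comes to 28.5 kcal/mol at B3LYP-D3(BJ)/def2-SVP, 28.2 kcal/mol at ωB97M-V/def2-TZVP and 31.1 kcal/mol at M06-2X/def2-TZVP. Against that last figure, the blind forecast of 12.0 kcal/mol for the barrier in electronic energy above the minimum at the reactant end of the path at M06-2X/def2-TZVP//B3LYP-D3(BJ)/def2-SVP in the gas phase lies 19.1 kcal/mol under the calculated value.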